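On seeing the structures, the forecaster thought of a four-centre exchange, in which the hydroxyl oxygen would be handed from the methylene carbon to the formyl carbon. The reactant is `CN(C=O)CO`, with labels `C[N:4]([CH:1]=O)[CH2:5][OH:9]`. N4 carries a methyl group, the formyl carbon C1 and the methylene carbon C5, and C5 carries the hydroxyl oxygen O9. The products are the imine `[CH2:5]=[N:4]C` and the acid `O=[CH:1][OH:9]`. Set side by side, the drawings show what must change: C1-O9 forms, N4-C1 breaks, C5-O9 breaks, and C5-N4 rises to a double bond. The four reacting atoms N4, C1, O9 and C5 make up the ring at the transition state.

The forecaster reasoned that a ring of this size would be a poor arrangement for exchanging bonds, and that the orbitals involved would be badly matched, so the barrier should be high. It thought that some relief could come from polar character: the formyl carbon would accept a lone pair of O9, and the lone pair on N4 would help to expel O9 from C5. Against this, the forecaster argued that the nitrogen lone pair would have to turn from the formyl group toward C5, so that the stabilisation of the amide would be given up. The forecaster also reasoned that the hydrogen would stay on O9, which should make that oxygen costly to carry in the absence of any surrounding medium. From these considerations it expected a barrier that would be high even with the polar help counted in.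

On geometry, the forecaster pictured C5-O9 as strongly stretched, with the nitrogen and methylene part expected to resemble an iminium ion and the departing group a hydroxide. O9 was expected to have come close to C1, closer than to the carbon it would be leaving. The forecaster judged that both bonds would stand about equally distant from their reactant and product values, and that the energy difference between the two sides would weigh little next to the barrier, so it guessed a central transition state.

The RGD1 data set gives the saddle point and the energies: electronic energies at B3LYP-D3/TZVP in the gas phase, each side as the set optimised it, each molecule on its own. Ours, on the set's geometries, are the bond orders (Wiberg, IAO basis) and the IAO charges, at B3LYP-D3(BJ)/def2-SVP. The set assigned the saddle point to this reaction with a trained classifier, and it reports no path followed from it at a DFT level.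

The geometry of the four-membered ring comes before the energies. For the bond that forms, the optimised saddle point has C1-O9 measuring 2.01 Å at the transition state. The forecast of 1.75 Å for C1-O9 was 0.26 Å too short. The carbon-oxygen bond that breaks is the next item, with C5-O9 measuring 2.19 Å. As to this second distance, the forecast of 2.00 Å for C5-O9 was 0.19 Å too short. The amide bond completes the ring, and the same structure shows N4-C1 measuring 1.52 Å.

The bond orders describe the same picture in another currency. The analysis assigns a bond order of 0.35 for C1-O9 and a bond order of 0.31 for C5-O9. For the two bonds at nitrogen it yields a bond order of 0.82 for N4-C1 and a bond order of 1.60 for C5-N4. Expressed as shares of the change between reactant and product, C5-O9 has made 68% of its change in bond order, while C1-O9 has made 30% of its change in bond order. For the amide bond, N4-C1 has made 32% of its change in bond order. Over the whole set, the three forming and breaking bonds have made 43% of their change in bond order on average. Regarding the character of the saddle point, the blind forecast that the transition state would be central holds: the saddle point is central.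

The energies remain. Between the reactant and the two products the data set has a 23.3 kcal/mol reaction energy. For the back reaction of imine and acid there is a reverse barrier above the separate products that comes to 38.1 kcal/mol. In the forward direction the calculation gives a barrier of 61.5 kcal/mol above the reactant. The blind forecast of 57.0 kcal/mol for the barrier was 4.5 kcal/mol too low.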